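`C=C[C:1]#[N+:7][O-:4].CC[C:8]#[C:9]C>>C=C[c:1]1[n:7][o:4][c:8](CC)[c:9]1C`

`[CH:1]#[N+:7][O-:4].CC[C:8]#[C:9]C>>CC[c:8]1[o:4][n:7][cH:1][c:9]1C`

The pair shown is made of two reactions of a single class: each time, from left to right as drawn, a 1,3-dipolar cycloaddition of a nitrile oxide to an alkyne.

In both reactions the same alkyne stands on the left-hand side, its triple bond between C8 and C9, with an ethyl group on C8 and a methyl group on C9. Its partner, in the vinyl member and in the hydrogen member alike, is a nitrile oxide with the chain C1, N7, O4: a triple bond between C1 and N7, a single bond between N7 and O4, a formal positive charge on N7 and a formal negative charge on O4. The right-hand side of each reaction is one neutral molecule with a five-membered ring of C1, N7, O4, C8 and C9. It has two bonds that the left-hand side has not: C1-C9 forms, joining the nitrile oxide carbon to the alkyne carbon that bears the methyl group, and O4-C8 forms, joining the oxygen to the alkyne carbon that bears the ethyl group. The two triple bonds are gone: C1 and N7, like C8 and C9, are neighbours within the ring. The one group changed is the group on C1: the vinyl group in the vinyl member, a hydrogen atom in the hydrogen member. On both sides of each reaction it sits directly on C1, an atom whose bonds change.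

Structures are not part of the comparison: reactants and products are the gas-phase ones in both media; either member's reaction energy is a difference between the separate, relaxed molecules of the two sides: right-hand side less left-hand side; the four reaction energies are electronic energies, computed at B3LYP-D3(BJ)/def2-SVP; a difference of 1.0 kcal/mol or less is too close to call; above that, the lower reaction energy is the more negative or less positive one.

For the reaction energy in the gas phase the calculation returns -78.9 kcal/mol for the vinyl member and -80.2 kcal/mol for the hydrogen member, so that the hydrogen member lies 1.3 kcal/mol lower.

The vinyl member has a reaction energy of -77.9 kcal/mol in a conductor-like polarizable continuum model of acetonitrile, the hydrogen member one of -78.8 kcal/mol; with a difference of 0.9 kcal/mol no lower member is named.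

The difference, the hydrogen member's reaction energy less the vinyl member's, is what a formal exchange would cost or give: the hydrogen member's reaction forwards together with the vinyl member's backwards.

The step from the gas phase to the conductor-like model of acetonitrile changes the reaction energy of the vinyl member by +1.0 kcal/mol and that of the hydrogen member by +1.4 kcal/mol; the difference was -1.3 kcal/mol and becomes -0.9 kcal/mol: a change of 0.4 kcal/mol.

Within the class (245 counted pairs from 172 reactions), this change of medium shifts a reaction energy by 2.1 kcal/mol and the difference within a pair by 0.4 kcal/mol, median sizes; in eight pairs out of ten the difference changes by at most 0.9 kcal/mol; 156 pairs can be ranked in the gas phase, and in the conductor-like model of acetonitrile the ranking is unchanged in 139, reversed in none and lost, as too close, in 17; this pair is one of the pairs counted for the class.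

For one more pair from the class, the difference in the gas phase is kept as the estimate in the conductor-like model of acetonitrile, with 0.9 kcal/mol either way covering eight cases out of ten; of the 156 ranked pairs the ranking survives in 139; for a single reaction energy the median shift is 2.1 kcal/mol: at least twice a difference's 0.4 kcal/mol; what is measured is the change of medium, not the error of the continuum model.

Carried over unchanged, this pair's difference would be off by 0.4 kcal/mol, within the 0.9 kcal/mol allowed; the ranking that can be given in the gas phase, with the hydrogen member lower, is too close to call in the conductor-like model of acetonitrile.

How often such an estimate holds was counted on some computed cases of the class; for further cases it may hold less often.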